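I begin with what the forecaster could see. It had the structures, the bonds that change, the level and the medium. It had none of the calculation's numbers. Here is the reaction it had in front of it: `[CH2:2]=[N+:6]=[N-:7].C[C:3]#[C:1]c1cccc(F)c1>>C[C:3]1=[C:1](c2cccc(F)c2)[N:7]=[N:6][CH2:2]1`.

As drawn, from left to right, this step is a 1,3-dipolar cycloaddition of a diazo compound to an alkyne.

Partner A is `[CH2:2]=[N+:6]=[N-:7]`, which bears C2, N6 and N7, and partner B is `C[C:3]#[C:1]c1cccc(F)c1`, which bears C1 and C3.

I read the drawing next. C2 is the methylene carbon, bonded to N6, and N7 is the terminal nitrogen. On the alkyne, C3 carries the methyl group and C1 carries the fluorinated aryl ring. C2-C3 forms and N7-C1 forms, so a ring closes through C2, C3, C1, N7 and N6.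

Now the reasoning from the structures alone. The forecaster reasoned that C2 would be the nucleophilic end of the dipole. It expected C2 to attack C3. It expected the carbon-carbon bond to run ahead at the saddle point. The forecaster thought the nitrogen-carbon bond would lag, because the terminal nitrogen should be the less nucleophilic end. For the barrier, the forecaster reasoned that the small dipole would be reactive. It expected the internal alkyne to work against that, with the methyl group raising the alkyne's frontier energy. It expected the fluorinated ring to activate only weakly. The forecaster thought the complex of the two partners would add stabilization that had to be paid back. The forecaster pictured both forming bonds stretched beyond their final lengths. It judged that the ring would be clearly forming and the transition state central.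

I turn to the calculation. The path has a single stage.

I take the new carbon-carbon bond. The path ends with a C2-C3 distance of 1.49 Å at the product end of the path. I go back to the saddle point, where the optimised structure has a C2-C3 distance of 2.17 Å at the transition state. The forecast of 2.20 Å for C2-C3 proved 0.03 Å too long, which counts as a hit.

The new nitrogen-carbon bond comes next. The path ends with an N7-C1 distance of 1.44 Å at the product end of the path. The saddle point has an N7-C1 distance of 2.48 Å at the transition state. The forecast of 2.45 Å for N7-C1 proved 0.03 Å too short, which counts as a hit.

Lengths are settled, so I move to electron counts. By bond order is meant the Wiberg bond order in the IAO basis, by charge the IAO charge, at B3LYP-D3(BJ)/def2-SVP. Charge passes between the molecules. Partner A has given up 0.13 e of charge at the transition state, and partner B has taken up 0.13 e of charge at the transition state. Some bonds that the partners already carry come first: I read C2-N6 with a bond order of 1.30 at the transition state, C3-C1 with a bond order of 2.44 and N6-N7 with a bond order of 2.33. The forming bonds show C2-C3 with a bond order of 0.34 and N7-C1 with a bond order of 0.20.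

How far has each one come? C2-C3 stands at 33% of its change in bond order, and N7-C1 stands at 18% of its change in bond order. The two forming bonds have made 26% of their change in bond order on average. The blind forecast that the transition state would be central does not hold: this is an early transition state.

Now the energies. Unless something else is named, barriers are counted from the complex of the two partners and given in electronic energy with zero-point energy, in the gas phase, at ωB97M-V/def2-TZVP//B3LYP-D3(BJ)/def2-SVP. I look at the whole step: the calculation puts it at a reaction energy of -47.3 kcal/mol at ωB97M-V/def2-TZVP//B3LYP-D3(BJ)/def2-SVP in the gas phase, in electronic energy with zero-point energy, between the minima at the two ends of the path.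

Next I look at what each partner pays at the saddle point. The electronic distortion energy of partner A at B3LYP-D3(BJ)/def2-SVP in the gas phase, 15.7 kcal/mol, is larger than that of partner B, 11.0 kcal/mol. Against that stands an electronic interaction energy of -11.3 kcal/mol between the two distorted partners at the transition state at B3LYP-D3(BJ)/def2-SVP in the gas phase.

Last comes the climb itself, level by level. The barrier in electronic energy with zero-point energy above the complex of the two partners in the gas phase, always with the saddle point and the minima on both sides as optimised at B3LYP-D3(BJ)/def2-SVP, comes to 21.0 kcal/mol at B3LYP-D3(BJ)/def2-SVP, 23.0 kcal/mol at M06-2X/6-311+G(d,p), 19.9 kcal/mol at PBE0-D3(BJ)/def2-SVP, 24.8 kcal/mol at ωB97X-D/def2-TZVP and 23.1 kcal/mol at ωB97M-V/def2-TZVP. The blind forecast of 19.0 kcal/mol for the barrier in electronic energy with zero-point energy above the complex of the two partners at ωB97M-V/def2-TZVP//B3LYP-D3(BJ)/def2-SVP in the gas phase proved 4.1 kcal/mol too low.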